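The forecaster could see the two drawn structures, the list of bonds that change, and the method to be used; it could see no energy, no distance and no bond order. The reactant is `C[C@@H](O)[C@H](O)OO` and the product is `C[C@H](OO)C(O)O`. With labels the step reads `C[C@@H:3]([OH:9])[C@H:2](O)[O:5]O>>C[C@H:3]([O:5]O)[CH:2](O)[OH:9]`. C2 and C3 are neighbours in the chain. C2 carries a hydroxyl group and the hydroperoxy group, attached through O5. C3 carries the methyl group and the hydroxyl oxygen O9. In the product the two oxygen groups have changed places. C2-O5 breaks and C3-O9 breaks, while C2-O9 forms and C3-O5 forms. The reacting atoms C2, C3, O5 and O9 make up a ring of four atoms at the transition state.

The forecaster reasoned that both oxygens would have to bridge the two carbons in the same step. It reasoned that four partly made or partly broken carbon-oxygen bonds would be costly to carry all at once. In the forecaster's view no good leaving group and no charge separation would help the swap along, and it thought that the gas phase would offer nothing to support any charged character. The forecaster thought that the second hydroxyl on C2 and the methyl on C3 would help only a little. From all this it expected a demanding barrier, above what one such shift alone would need.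

On the energy balance the forecaster judged that reactant and product would lie close to each other. It inferred that the transition state would then be central, with both oxygens expected to sit about midway between the carbons. The forecaster concluded that the breaking and forming bonds at C2 should be stretched to similar lengths.

Now to the optimised saddle point, starting with the geometry around C2. The new bond to the hydroxyl oxygen appears as C2-O9 measuring 1.94 Å at the transition state. For this distance, the forecast of 1.98 Å for C2-O9 is 0.04 Å longer than the calculated value and counts as a hit. The departing hydroperoxy oxygen is found with C2-O5 measuring 2.06 Å. The forecast of 1.95 Å for C2-O5 is 0.11 Å shorter than the calculated value and counts as a hit. At the other carbon the structure has C3-O5 measuring 2.05 Å and C3-O9 measuring 1.93 Å. The vibration that carries the molecule over the top shows up as a single imaginary frequency of 792i cm-1.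

How far has each bond come at that point? A word on definitions: charges are IAO charges and bond orders are Wiberg bond orders in the IAO basis, at B3LYP-D3(BJ)/def2-SVP. For the two bonds being given up, C2-O5 has covered 75% of the way to its product bond order at the transition state, and C3-O9 has covered 61% of the way to its product bond order. For the two bonds being made, C2-O9 has covered 35% of the way to its product bond order, and C3-O5 has covered 32% of the way to its product bond order. Over the whole set, the four forming and breaking bonds have made 51% of their change in bond order on average. As to where the saddle point lies on the path, the blind forecast that the transition state would be central holds: the saddle point is central.

The two oxygens also change in charge on the way up. The hydroperoxy oxygen goes from O5 with a charge of -0.25 e at the reactant end of the path to O5 with a charge of -0.41 e at the transition state. The hydroxyl oxygen goes from O9 with a charge of -0.54 e at the reactant end of the path to O9 with a charge of -0.66 e at the transition state.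

That leaves the energies, and their convention comes with them: barriers are counted from the minimum at the reactant end of the path; unless something else is named they are given in electronic energy, in the gas phase, at ωB97M-V/def2-TZVP//B3LYP-D3(BJ)/def2-SVP. Between the two ends the swap comes with a reaction energy of -0.2 kcal/mol in electronic energy between the minima at the two ends of the path at ωB97M-V/def2-TZVP//B3LYP-D3(BJ)/def2-SVP in the gas phase. For the climb itself the calculation returns a barrier in electronic energy above the minimum at the reactant end of the path at ωB97M-V/def2-TZVP//B3LYP-D3(BJ)/def2-SVP in the gas phase that comes to 83.3 kcal/mol. Set against that number, the blind forecast of 58.0 kcal/mol for the barrier in electronic energy above the minimum at the reactant end of the path at ωB97M-V/def2-TZVP//B3LYP-D3(BJ)/def2-SVP in the gas phase lies 25.3 kcal/mol under the calculated value.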